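`CC[C@@:3]1([Se@:6](C)=[O:2])CCCC[CH2:1]1`

H1-O2 has to form, and H1-C1 and C3-Se6 have to break, in `CC[C@@:3]1([Se@:6](C)=[O:2])CCCC[CH2:1]1>>CC[C:3]1=[CH:1]CCCC1.C[Se:6][OH:2]`. As drawn, from left to right, this step is a selenoxide syn elimination. The ring in the reactant has six carbons. C3 is a ring carbon that carries an ethyl group and Se6, and Se6 carries a methyl group and O2. C1 is the ring neighbour of C3 and holds H1. O2 holds no hydrogen in the reactant. Read along the molecule and the reacting atoms run H1, C1, C3, Se6, O2 in one unbroken chain of bonds, and the new bond joins the two ends of that chain. On the right of the arrow there are two molecules. The ring keeps all six carbons, and C1-C3 rises to a double bond. The selenium fragment keeps its methyl group and O2, Se6-O2 drops to a single bond, and the former H1 now sits on O2. What I want from the path is plain: how high the climb is, and how these bonds share the work.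

The setting, unless another is named: electronic energy, B3LYP-D3(BJ)/def2-SVP, the gas phase, with a barrier measured from the minimum at the reactant end of the path. Charges are IAO charges and bond orders are Wiberg bond orders in the IAO basis. The atoms to watch are H1, O2, C1, C3 and Se6. 25% into the stretch of the path in which the bonds change, the electronic energy at B3LYP-D3(BJ)/def2-SVP in the gas phase stands at 6.9 kcal/mol above the minimum at the reactant end of the path; H1-O2 is 1.85 Å long (bond order 0.09), H1-C1 is 1.12 Å long (0.85), C3-Se6 is 2.39 Å long (0.64).

Where does the transition state lie? 56% of the stretch of the path in which the bonds change lies before the transition state. The climb to that point comes out as a barrier of 13.7 kcal/mol above the minimum at the reactant end of the path, in electronic energy at B3LYP-D3(BJ)/def2-SVP in the gas phase. Beside it stands a barrier of 22.7 kcal/mol above the minimum at the reactant end of the path, in electronic energy at ωB97M-V/def2-TZVP//B3LYP-D3(BJ)/def2-SVP in the gas phase.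

How far have the three bonds got at the transition state? The three forming and breaking bonds have made 45% of their change in bond order at the transition state, on average: by that measure (under 40% early, over 60% late) it is central; where it lies on the way, in per cent of the stretch, is another measure. How do H1-C1 and H1-O2 stand against each other at that point? At the transition state, H1-C1 and H1-O2 are about equally far along. And along the path, do H1-C1 and H1-O2 change together or one after the other? Along the path H1-C1 and H1-O2 change together. Where along the stretch does C3-Se6 reach its own midpoint? C3-Se6 is half changed at 56% of the stretch of the path in which the bonds change. The path runs in one stage.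

Back to H1, O2, C1, C3 and Se6. 100% into the stretch of the path in which the bonds change, the electronic energy at B3LYP-D3(BJ)/def2-SVP in the gas phase stands at 3.4 kcal/mol below the minimum at the reactant end of the path; H1-O2 is 0.99 Å long (bond order 0.79), H1-C1 is 1.92 Å long (0.07), C3-Se6 is 2.92 Å long (0.06). The point at 100% of that stretch is not the path's end: its energy stands 11.1 kcal/mol above the minimum at the product end of the path. The calculation gives a -14.5 kcal/mol reaction energy between the minima at the two ends of the path, in electronic energy at B3LYP-D3(BJ)/def2-SVP in the gas phase.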